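`CC[C:2](C)=[N+:7]=[N-:8].C1COC([C:9]#[CH:3])O1`

Let us draw on the board the ring of five atoms in which the bonds change: C2, N7, N8, C3 and C9, going round. It comes from this reaction: `CC[C:2](C)=[N+:7]=[N-:8].C1COC([C:9]#[CH:3])O1>>CC[C@:2]1(C)[N:7]=[N:8][CH:3]=[C:9]1C1OCCO1`. The step drawn here, read from left to right, is a 1,3-dipolar cycloaddition of a diazo compound to an alkyne.

Take the left-hand partner, `CC[C:2](C)=[N+:7]=[N-:8]`. Its C2 carries an ethyl group and a methyl group and is double-bonded to N7, and N7 is double-bonded to the terminal N8. The formal charges are plus on N7 and minus on N8. The other partner, `[CH:3]#[C:9]C1OCCO1`, has its triple bond between C9 and C3. C3 is the terminal carbon with its hydrogen, and C9 carries the ring with the two oxygens.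

Now we compare the two sides of the arrow. Two bonds form, C2-C9 and N8-C3, and these close the new ring. C2-N7 drops to a single bond, so C2 carries four single bonds on the right: to the ethyl group, the methyl group, N7 and C9. C9-C3 is triple on the left and double on the right. In the new ring N7 and N8 are joined by a double bond, and the ring with the two oxygens stays on C9.

From here on we need numbers, and two conventions go on the board. On the energies, what follows is electronic energy at B3LYP-D3(BJ)/def2-SVP in the gas phase, with each barrier counted from the complex of the two partners, wherever nothing else is named. On the bonds, the bond orders are of Wiberg's kind, in the IAO basis.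

Our eyes go to C2-C9 and N8-C3: at 3% of the stretch of the path in which the bonds change, the electronic energy at B3LYP-D3(BJ)/def2-SVP in the gas phase is 7.6 kcal/mol above the complex of the two partners, with C2-C9 at 2.68 Å (bond order 0.06), N8-C3 at 2.63 Å (0.06).

How high is the barrier that the two partners have to cross? The calculation gives a 13.6 kcal/mol barrier at B3LYP-D3(BJ)/def2-SVP in the gas phase, in electronic energy, above the complex of the two partners. Beside it stands a 15.1 kcal/mol barrier at ωB97M-V/def2-TZVP//B3LYP-D3(BJ)/def2-SVP in the gas phase, in electronic energy, above the complex of the two partners.

Where does the transition state lie on the path? 34% of the stretch of the path in which the bonds change lies before the transition state.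

And how far have the bond changes come there? Judged by how far the bond changes have come at the transition state, 25% on average (under 40% early, over 60% late), the transition state is early; the per cent of the stretch says where it lies on the way, which is another measure. The path has a single stage.

Now we go on along the path and look at C2-C9 and N8-C3 in the ring of five atoms on our board: at 98% of the stretch of the path in which the bonds change, the electronic energy at B3LYP-D3(BJ)/def2-SVP in the gas phase is 39.8 kcal/mol below the complex of the two partners, with C2-C9 at 1.61 Å (bond order 0.94), N8-C3 at 1.54 Å (1.01).

From the point at 98% of that stretch the energy has 13.1 kcal/mol yet to fall to the minimum at the product end of the path. The calculation finds a reaction energy of -52.9 kcal/mol at B3LYP-D3(BJ)/def2-SVP in the gas phase, in electronic energy, between the minima at the two ends of the path.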